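The bonds to be made in `CC(=O)[C:8]#[N+:1][N-:2]C.C/[CH:5]=[CH:7]/[N+](=O)[O-]>>CC(=O)[C:8]1=[N:1][N:2](C)[C@H:7]([N+](=O)[O-])[C@H:5]1C` are two, C8-C5 and N2-C7, and no bond between two atoms is broken outright. On the left, C8 carries the acetyl group and is joined to N1 by a triple bond. N1 bears the formal positive charge, and N2, which carries a methyl group, bears the formal negative charge. In the second partner, C5 carries a methyl group, C7 carries the nitro group, and the two atoms are joined by a double bond. On the right, C5-C7 drops to a single bond, C8-N1 is drawn as a double bond, and N2-N1 is drawn as a single bond, as it is on the left. The formal charges on N1 and N2 are gone. The product holds a ring of five atoms, C8, N1, N2, C7 and C5, with the acetyl group still on C8, the methyl group still on N2, the nitro group on C7 and the other methyl group on C5.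

The step drawn here, read from left to right, is a 1,3-dipolar cycloaddition of a nitrile imine to an alkene.

So much can be read from the drawing. The course of the path is a matter for the calculation. The level is B3LYP-D3(BJ)/def2-SVP in the gas phase, the energies are given in electronic energy and a barrier is counted from the complex of the two partners, unless something else is named. Throughout, by bond order is meant the Wiberg bond order in the IAO basis.

Where on the path does the transition state lie? 32% of the stretch of the path in which the bonds change lies before the transition state. The pairs to look at there are C8 with C5 and N2 with C7: once 32% of the stretch of the path in which the bonds change lies behind, the electronic energy at B3LYP-D3(BJ)/def2-SVP in the gas phase has come to 9.7 kcal/mol above the complex of the two partners; C8-C5 measures 2.21 Å (bond order 0.30), N2-C7 measures 2.51 Å (0.16). How far have the two forming bonds come at that saddle point? The two forming bonds have made 23% of their change in bond order at the transition state, on average: by that measure (under 40% early, over 60% late) it is early; where it lies on the way, in per cent of the stretch, is another measure.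

How high is the climb to the transition state? The calculation gives a barrier of 9.7 kcal/mol in electronic energy above the complex of the two partners at B3LYP-D3(BJ)/def2-SVP in the gas phase. Beside it stands a barrier of 12.0 kcal/mol in electronic energy above the complex of the two partners at ωB97M-V/def2-TZVP//B3LYP-D3(BJ)/def2-SVP in the gas phase. The path runs in one stage.

C8-C5 is the new bond between the carbon bearing the acetyl group and the carbon bearing a methyl group. N2-C7 is the new bond between the methylated nitrogen and the carbon bearing the nitro group. Do C8-C5 and N2-C7 change together or one after the other? Along the path N2-C7 lags behind C8-C5. Each bond has its own mark on the stretch: C8-C5 has made half of its change by 44% of the stretch of the path in which the bonds change, and N2-C7 has made half of its change by 63% of that stretch.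

The same two pairs, C8 with C5 and N2 with C7, are the ones to read at the next point: once 98% of the stretch of the path in which the bonds change lies behind, the electronic energy at B3LYP-D3(BJ)/def2-SVP in the gas phase has come to 40.9 kcal/mol below the complex of the two partners; C8-C5 measures 1.54 Å (bond order 0.97), N2-C7 measures 1.60 Å (0.90). The point at 98% of that stretch is not the path's end: its energy stands 13.9 kcal/mol above the minimum at the product end of the path. The step has a reaction energy that comes to -54.8 kcal/mol in electronic energy between the minima at the two ends of the path at B3LYP-D3(BJ)/def2-SVP in the gas phase.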